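Let us start from what is drawn: `[BH3-:1][NH3+:7].FC(F)(F)[C:6](c1ccco1)=[O:3]>>[BH2:1][NH2:7].FC(F)(F)[C@@H:6](c1ccco1)[OH:3]`. C6 carries a trifluoromethyl group and a furan ring, and O3 is double-bonded to it. H1 is bonded to B1, H7 is bonded to N7, and B1 and N7 are bonded to each other, B1 with a formal negative charge and N7 with a formal positive charge. Partner A is `[BH3-:1][NH3+:7]`, which bears H1, B1, H7 and N7, and partner B is `[O:3]=[C:6](c1ccco1)C(F)(F)F`, which bears O3 and C6. As drawn, from left to right, this step is a transfer of two hydrogens from an amine borane to a carbonyl group.

Reading across the arrow, H7-O3 forms and H1-C6 forms, while H7-N7 breaks and B1-H1 breaks; C6-O3 drops to a single bond. So H1 travels from B1 to C6, and H7 travels from N7 to O3. Do these two transfers pass through one saddle point with nothing in between, or does the path pause on the way? The path has a single stage.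

What do the four bonds look like at the saddle point? The optimised structure has 1.40 Å for H7-O3 and 1.42 Å for H1-C6 and 1.13 Å for H7-N7 and 1.37 Å for B1-H1 at the transition state. We set beside these an H7-N7 distance of 1.03 Å at the reactant end of the path and a B1-H1 distance of 1.23 Å. The new bonds end at an H7-O3 distance of 0.97 Å at the product end of the path and an H1-C6 distance of 1.11 Å.

We need a yardstick: by bond order is meant the Wiberg bond order in the IAO basis, by charge the IAO charge, at B3LYP-D3(BJ)/def2-SVP. How far has each bond come? For H7, on its way from N7 to O3, along the path H7-O3 and H7-N7 change together, and at the transition state, H7-O3 and H7-N7 are about equally far along. For H1, H1-C6 has covered 43% of the way to its product bond order at the transition state, and B1-H1 has covered 47% of the way to its product bond order. Where between reactant and product does the saddle point lie? The four forming and breaking bonds have made 36% of their change in bond order on average, and the transition state is early.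

Which partner gives up electrons on the way there? Partner A has given up 0.30 e of charge at the transition state, and partner B has taken up 0.30 e of charge at the transition state. Which motion carries the system across? It has a single imaginary frequency of 677i cm-1, and of the stretching of the four forming and breaking bonds in the imaginary mode, H1-C6 makes up 48%.

Before we talk about height, a word on bookkeeping: barriers are counted from the separated molecules; unless something else is named they are given in electronic energy, in the gas phase, at M06-2X/def2-TZVP//B3LYP-D3(BJ)/def2-SVP. What does it cost to bend each partner into shape? The electronic distortion energy of partner A at B3LYP-D3(BJ)/def2-SVP in the gas phase, 18.5 kcal/mol, is larger than that of partner B, 14.9 kcal/mol. Against that cost stands an electronic interaction energy of -35.9 kcal/mol between the two distorted partners at the transition state at B3LYP-D3(BJ)/def2-SVP in the gas phase.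

How high is the climb, then? The calculation gives a barrier in electronic energy above the separated molecules at M06-2X/def2-TZVP//B3LYP-D3(BJ)/def2-SVP in the gas phase that comes to 0.7 kcal/mol. The same saddle point carries a barrier in electronic energy above the complex of the two partners at M06-2X/def2-TZVP//B3LYP-D3(BJ)/def2-SVP in the gas phase that comes to 8.9 kcal/mol. And where does the step end? It ends with a reaction energy of -29.2 kcal/mol in electronic energy between the separate, relaxed molecules of the two sides at M06-2X/def2-TZVP//B3LYP-D3(BJ)/def2-SVP in the gas phase.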